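The question: by what path does the step `O[CH:2]([CH:9]=[C:7]=[O:5])[CH3:6]>>[O+:5]#[C-:7].O/[CH:2]=[CH:9]\[CH3:6]` run, how high is its barrier, and where does its transition state lie?

In `[CH3:6][CH:2](O)[CH:9]=[C:7]=[O:5]` the carbon C2 carries a hydroxyl group, the methyl carbon C6 and one hydrogen, and it is bonded to C9. C9 carries one hydrogen and is doubly bonded to C7, which is doubly bonded to O5, so C9, C7 and O5 make up a ketene unit next to the carbinol carbon. Reading the two sides against each other, C9-C7 breaks, C7-O5 rises to a triple bond and C7 leaves with O5 as `[C-]#[O+]`. C2-C6 breaks and C6-C9 forms, which carries the methyl group from C2 over to C9. C2-C9 rises to a double bond, and the hydroxyl group stays on C2 in the enol `C/C=C\O`.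

From these structures one would expect the loss of carbon monoxide to lead, with C9-C7 stretching while C6-C9 is still unformed. The forecaster reasoned that this loss would be hard and would leave carbene character on C9. It thought that the methyl group would move onto C9 only after the transition state. The path would then run in two stages through one saddle point. The transition state should be late and should resemble a carbene beside departing carbon monoxide. The forecaster argued that the barrier would reflect the cost of breaking the ketene because the methyl shift would bring its return only afterwards.

Two conventions apply from here on. The level is B3LYP-D3(BJ)/def2-SVP in the gas phase and the energies are given in electronic energy, unless something else is named; a barrier is counted from the minimum at the reactant end of the path. The bond orders are of Wiberg's kind, in the IAO basis and the charges are IAO charges.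

The atoms to watch along the path are C6, C9, C7 and C2. 4% into the stretch of the path in which the bonds change, the electronic energy at B3LYP-D3(BJ)/def2-SVP in the gas phase stands at 54.0 kcal/mol above the minimum at the reactant end of the path; C6-C9 is 2.09 Å long (bond order 0.08), C9-C7 is 1.35 Å long (1.70), C2-C6 is 1.71 Å long (0.86).

Where on this stretch does the transition state lie? The transition state comes at 30% of the stretch of the path in which the bonds change. Around C6, at the transition state, C2-C6 and C6-C9 are about equally far along. The blind forecast that the transition state would be late does not hold: judged by how far the bond changes have come at the transition state, 47% on average (under 40% early, over 60% late), the transition state is central; the per cent of the stretch says where it lies on the way, which is another measure.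

How high does this saddle point stand? The calculation arrives at a barrier of 86.7 kcal/mol in electronic energy above the minimum at the reactant end of the path at ωB97M-V/def2-TZVP//B3LYP-D3(BJ)/def2-SVP in the gas phase. Beside it stands a barrier of 85.9 kcal/mol in electronic energy above the minimum at the reactant end of the path at B3LYP-D3(BJ)/def2-SVP in the gas phase. The blind forecast of 63.0 kcal/mol for the barrier in electronic energy above the minimum at the reactant end of the path at B3LYP-D3(BJ)/def2-SVP in the gas phase was 22.9 kcal/mol too low.

In what sequence do C9-C7 and C6-C9 change? The blind forecast that C9-C7 would change before C6-C9 along the path has the numbers leaning against it: beyond the transition state they put C6-C9 ahead, though not by enough on every measure for a firm call. And the shape of the whole path? The forecast that the path would run in two stages does not hold: the path runs in one stage.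

Now the side of the path beyond the transition state. The bonds to read are C6-C9, C9-C7 and C2-C6. 48% into the stretch of the path in which the bonds change, the electronic energy at B3LYP-D3(BJ)/def2-SVP in the gas phase stands at 75.3 kcal/mol above the minimum at the reactant end of the path; C6-C9 is 1.65 Å long (bond order 0.84), C9-C7 is 1.68 Å long (0.81), C2-C6 is 2.06 Å long (0.19). At 48% of that stretch the path is not yet at its end: the energy there lies 72.6 kcal/mol above the minimum at the product end of the path. The calculation finds a reaction energy of 2.7 kcal/mol in electronic energy between the minima at the two ends of the path at B3LYP-D3(BJ)/def2-SVP in the gas phase.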